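The step `O=C(C(F)(F)F)[C:6]#[N+:4][S-:5].C[C:9](C)=[N:7]CC#N>>C[C:9]1(C)[C:6](C(=O)C(F)(F)F)=[N:4][S:5][N:7]1CC#N` has to make two bonds, C6-C9 and S5-N7. As drawn, from left to right, this step is a 1,3-dipolar cycloaddition of a nitrile sulfide to an imine. This way round is computed here as a rival to the other one; whether partners of these two kinds take it in an experiment is not said here.

Of the two molecules, partner A is `O=C([C:6]#[N+:4][S-:5])C(F)(F)F`, which bears N4, S5 and C6, and partner B is `C[C:9](C)=[N:7]CC#N`, which bears N7 and C9. Partner A offers the chain C6, N4, S5, and partner B offers C9 and N7. The two ends of the chain, C6 and S5, meet C9 and N7, so a ring closes. The product ring holds five atoms: C9, C6, N4, S5 and N7. C6 carries a carbonyl group with a trifluoromethyl group on it, C9 carries two methyl groups, and N7 carries a cyanomethyl group. N4 bears a formal positive charge and S5 a formal negative charge in partner A; both are neutral in the product. C6-N4 is drawn triple in partner A and double in the product, and C9-N7, drawn double in partner B, drops to a single bond.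

Do these bonds change in a single passage along the path, or in separate stages? Along the path the bonds change in one stage.

How far apart are the reacting atoms at the saddle point? The optimised structure has 2.12 Å for C6-C9 and 2.54 Å for S5-N7 at the transition state, with a single imaginary frequency of 381i cm-1. In the product ring the same pairs stand at a C6-C9 distance of 1.55 Å at the product end of the path and an S5-N7 distance of 1.75 Å.

How far has each bond come by then? Bond orders are Wiberg bond orders in the IAO basis and charges are IAO charges, at B3LYP-D3(BJ)/def2-SVP. C6-C9 has made 38% of its change in bond order at the transition state, and S5-N7 has made 30% of its change in bond order. The two forming bonds have made 34% of their change in bond order on average, and the saddle point is early. The multiple bonds of the two partners stand there at a bond order of 1.96 for C6-N4 at the transition state and a bond order of 1.51 for C9-N7.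

Which partner gives electrons as the two meet? Partner A has given up 0.04 e of charge at the transition state, and partner B has taken up 0.04 e of charge at the transition state.

How high is the climb to this saddle point? What follows is free energy (harmonic, 1 atm) at ωB97M-V/def2-TZVP on geometries from B3LYP-D3(BJ)/def2-SVP in the gas phase wherever nothing else is named, with each barrier counted from the separated molecules. The calculation gives a barrier in free energy (harmonic, 1 atm) above the separated molecules at ωB97M-V/def2-TZVP//B3LYP-D3(BJ)/def2-SVP in the gas phase that comes to 29.2 kcal/mol.

What does it cost, in electronic energy, to bend each partner into its shape at the saddle point, and what do the two distorted partners gain from each other? The 21.1 kcal/mol of electronic energy to distort partner A, the 10.7 kcal/mol of electronic energy to distort partner B and the electronic interaction energy of -23.4 kcal/mol between them add up to the barrier of 8.4 kcal/mol in electronic energy above the separated molecules at B3LYP-D3(BJ)/def2-SVP in the gas phase.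

Where does the step end? It closes with a -22.6 kcal/mol reaction energy in free energy (harmonic, 1 atm) between the separate, relaxed molecules of the two sides at ωB97M-V/def2-TZVP//B3LYP-D3(BJ)/def2-SVP in the gas phase.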